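Let us look at the board before we touch any number. In `CC(C)/[CH:3]=[S+:4]/[O-:8]` the carbon C3 carries an isopropyl group and one hydrogen, and it is double-bonded to S4, which in turn carries O8. The unit that reacts is a chain of three atoms, C3, S4 and O8, with the isopropyl group on its carbon end and nothing on its oxygen end. In `[CH:1]#[C:2]c1ccc(Cl)cc1` the triple bond runs between C1 and C2. C1 is a terminal carbon with a single hydrogen on it, and C2 bears the chlorophenyl ring.

Each end of the chain has to find an end of the alkyne, and there are two ways to pair them. On the substituted carbon at carbon path, C3-C2 and O8-C1 form, and the product is `CC(C)[C@@H:3]1[S:4][O:8][CH:1]=[C:2]1c1ccc(Cl)cc1`. In that ring of five atoms, the carbon with the isopropyl group is bonded to the carbon with the chlorophenyl ring. On the substituted carbon at oxygen path, C3-C1 and O8-C2 form, and the product is `CC(C)[C@@H:3]1[CH:1]=[C:2](c2ccc(Cl)cc2)[O:8][S:4]1`. Here C3 is bonded to C1, which carries one hydrogen, and the chlorophenyl ring stands on C2, next to O8. In both rings C3 and S4 are joined by a single bond, C1 and C2 by a double bond, and S4 stays bonded to O8. So two bonds form on each path, and the difference lies in the pairing.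

What would one expect from these structures alone? The forecaster reasoned that C3 would hold most of the high-lying orbital density of the chain. It reasoned that C1 would hold the larger share of the alkyne's accepting orbital, since the aryl group should spread that orbital onto the ring. The forecaster expected the best overlap from pairing C3 with C1. It expected the chlorophenyl ring on C2 to stabilise the developing benzylic character by conjugation on that path. In the reversed pairing the bare carbon C1 would have no such help. The forecaster also thought that the isopropyl group would matter. Bringing C3 against C2 should put the isopropyl and aryl groups on adjacent ring carbons. Bonding C3 to the small carbon C1 would avoid this. The forecaster expected that the substituted carbon at oxygen path would have the lower barrier.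

Energies are given in electronic energy at ωB97M-V/def2-TZVP//B3LYP-D3(BJ)/def2-SVP in the gas phase, unless something else is named, and a barrier is counted from the separated molecules. The blind forecast that the substituted carbon at oxygen path would have the lower barrier does not hold: the barrier in electronic energy above the separated molecules at ωB97M-V/def2-TZVP//B3LYP-D3(BJ)/def2-SVP in the gas phase on the substituted carbon at carbon path, 21.2 kcal/mol, and that on the substituted carbon at oxygen path, 21.0 kcal/mol, are about the same.

What do the two transition states look like? The bond orders are of Wiberg's kind, in the IAO basis, at B3LYP-D3(BJ)/def2-SVP. We begin with the pairing that joins C3 to C2. The optimised geometry shows C3-C2 at 2.38 Å and O8-C1 at 1.95 Å at the transition state of the substituted carbon at carbon path. C3-C2 has covered 27% of the way to its product bond order, and O8-C1 has covered 35% of the way to its product bond order.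

Now we turn to the pairing that joins C3 to C1. Here the optimised geometry shows C3-C1 at 2.06 Å and O8-C2 at 2.51 Å at the transition state of the substituted carbon at oxygen path. C3-C1 has covered 41% of the way to its product bond order, and O8-C2 has covered 18% of the way to its product bond order. At the transition state of the substituted carbon at oxygen path, O8-C2 is less advanced than C3-C1. As for where these structures stand on the way from the separated molecules to the rings, the transition state is early in both paths.

We now set the two barriers side by side on the board. The barrier in electronic energy above the separated molecules at ωB97M-V/def2-TZVP//B3LYP-D3(BJ)/def2-SVP in the gas phase of the substituted carbon at oxygen path and that of the substituted carbon at carbon path lie 0.2 kcal/mol apart, which counts as about the same. The substituted carbon at oxygen path and the substituted carbon at carbon path lie too close to name a winner.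

Beyond the transition states lie the two rings we drew at the start, and the reaction energy in electronic energy between the separate, relaxed molecules of the two sides at ωB97M-V/def2-TZVP//B3LYP-D3(BJ)/def2-SVP in the gas phase on the substituted carbon at carbon path, -52.4 kcal/mol, is higher than that on the substituted carbon at oxygen path, -54.3 kcal/mol. We can also read the two transition states at the level that gave their geometries, and the barrier in electronic energy above the separated molecules at B3LYP-D3(BJ)/def2-SVP in the gas phase on the substituted carbon at carbon path, 9.8 kcal/mol, and that on the substituted carbon at oxygen path, 9.4 kcal/mol, are about the same.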